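Let us put the step on the board: `COC(N=[C:8]=[N:9]C)OC.[O:7]=[CH:2][OH:3]>>COC(/N=[C:8](/[NH:9]C)[O:7][CH:2]=[O:3])OC`. C8 is the central carbon of a chain of two double bonds, with N9 on one side and a second nitrogen on the other. N9 carries a methyl group, and the second nitrogen carries a carbon bearing two methoxy groups. In the other molecule, C2 holds a hydrogen, a double bond to O7 and a single bond to O3, and O3 holds H3. As drawn, from left to right, this step is an addition of a carboxylic acid to a carbodiimide over a ring of six, giving the O-acylisourea. Partner A is `C[N:9]=[C:8]=NC(OC)OC`, which bears C8 and N9, and partner B is `[O:7]=[CH:2][OH:3]`, which bears H3, C2, O3 and O7.

Reading across the arrow, N9-H3 and C8-O7 are new bonds, and O3-H3 breaks. N9-C8 drops to a single bond, O7-C2 drops to a single bond, and C2-O3 rises to a double bond. So the oxygen that ends up on C8 is O7, the doubly bonded one, and H3 leaves from the other oxygen. What do we want to know? How far has each of these bonds come at the transition state, and in what sequence do they change? Which partner gives up electrons? What does it cost to bend each partner into shape?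

We start with the geometry. The optimised transition state has 1.17 Å for N9-H3 and 2.09 Å for C8-O7 and 1.34 Å for O3-H3 at the transition state. The ends of the path give us the scale: O3-H3 measuring 1.00 Å at the reactant end of the path, then N9-H3 measuring 1.02 Å at the product end of the path and C8-O7 measuring 1.41 Å.

For progress along each bond, charges are IAO charges and bond orders are Wiberg bond orders in the IAO basis, at B3LYP-D3(BJ)/def2-SVP. How far has the hydrogen transfer come? O3-H3 has covered 60% of the way to its product bond order at the transition state, and N9-H3 has covered 59% of the way to its product bond order. And the new bond to O7? C8-O7 has covered 25% of the way to its product bond order. The three forming and breaking bonds have made 48% of their change in bond order on average, and the transition state is central. As for the sequence, along the path O3-H3 changes before C8-O7, and along the path O3-H3 and N9-H3 change together. The path has a single stage.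

Which atoms carry the motion over the top? The transition state has a single imaginary frequency of 604i cm-1, and of the stretching of the three forming and breaking bonds in the imaginary mode, O3-H3 makes up 57%. Where do the electrons go? Partner A has given up 0.21 e of charge at the transition state, and partner B has taken up 0.21 e of charge at the transition state.

We come to the height. Here the level is PBE0-D3(BJ)/def2-TZVP//B3LYP-D3(BJ)/def2-SVP in the gas phase, energies are told in free energy (low modes after Grimme, 1 M) and a barrier is measured from the complex of the two partners, save where something else is named. The calculation gives a barrier that comes to 15.0 kcal/mol above the complex of the two partners, in free energy (low modes after Grimme, 1 M) at PBE0-D3(BJ)/def2-TZVP//B3LYP-D3(BJ)/def2-SVP in the gas phase. What about the cost of bending? The electronic distortion energy of partner A at B3LYP-D3(BJ)/def2-SVP in the gas phase, 15.4 kcal/mol, is smaller than that of partner B, 39.5 kcal/mol. And where does the step end? The path closes with a -5.6 kcal/mol reaction energy between the minima at the two ends of the path, in free energy (low modes after Grimme, 1 M) at PBE0-D3(BJ)/def2-TZVP//B3LYP-D3(BJ)/def2-SVP in the gas phase.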